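At the reactant end of the path, before any bond has started to change, the two molecules still carry the bonds they have on the left of the reaction as drawn: `C1CC1[C:2]#[N+:3][O-:7].CC[C:1](C)=[CH2:9]>>CC[C@:1]1(C)[O:7][N:3]=[C:2](C2CC2)[CH2:9]1`.

As drawn, from left to right, this step is a 1,3-dipolar cycloaddition of a nitrile oxide to an alkene.

The nitrile oxide, `C1CC1[C:2]#[N+:3][O-:7]`, contributes a chain of three reacting atoms. C2 is triply bonded to N3, and N3 is singly bonded to O7. As drawn, N3 bears a formal positive charge and O7 a formal negative charge. The substituent on C2 is a cyclopropyl group. That group is a ring of three carbons, joined to the rest of the molecule through one of them.

The alkene, `CC[C:1](C)=[CH2:9]`, contributes the double bond between C1 and C9, and its two ends differ as drawn. C9 is a methylene end, with two hydrogens and no other substituent. C1 has no hydrogen and bears a methyl group and an ethyl group.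

Reading across the arrow, the labels pair the atoms at the two ends of the chain with the two ends of the double bond. C2-C9 forms, joining the nitrile oxide carbon to the methylene end. O7-C1 forms, joining the oxygen to the alkene carbon that bears the two alkyl groups. C9-C1 drops to a single bond, and C2-N3 drops to a double bond. O7 and N3 are joined by a single line on both sides of the arrow, and no drawn bond breaks.

The product, `CC[C@:1]1(C)[O:7][N:3]=[C:2](C2CC2)[CH2:9]1`, carries no formal charges. Its ring runs from C1 through O7, N3, C2 and C9 and back to C1. C2 keeps the cyclopropyl group and is double-bonded to N3. C9 is now a ring methylene between C2 and C1. C1 holds O7, C9, the methyl group and the ethyl group, and the product is drawn with one configuration at that centre.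

At the saddle point the reacting atoms form a ring of five atoms. The end structures fix connectivity and formal charge, and they leave open where along the path that saddle point lies. How far have C2-C9 and O7-C1 come there, and how does this step stand among its like?

A bond's progress is the share made of its change in Wiberg bond order from end to end of the path; the energies, electronic, in the gas phase, at B3LYP-D3(BJ)/def2-SVP, count from the complex of the two partners. The barrier comes to 14.6 kcal/mol, the reaction energy to -39.2 kcal/mol. The saddle point has C2-C9 at 2.22 Å (bond order 0.28) and O7-C1 at 2.42 Å (bond order 0.18). On the mean the two forming bonds have come 24% of their way at the saddle point; the 1,285 steps of its class computed alike show a median of 26%, eight of ten between 21% and 30%: this step lies inside that span. These steps split at their median reaction energy, -35.1 kcal/mol: the more downhill half has its saddle points at a median of 24%, the other half at 28%: in this class the bonds have come less far at the saddle points of the more downhill steps; this step is of the more downhill half. Three classes, computed alike and ordered by their median reaction energies, each with that median and, behind it, the median of how far the bonds have come at its saddle points: 78 steps of the kind a Diels-Alder reaction with an alkyne as the dienophile: -54.9 kcal/mol, 29%; this step's own class, 1,285 steps: -35.1 kcal/mol, 26%; 38 steps of the kind a four-electron ring opening of a 1-azetine: -6.3 kcal/mol, 46%. On the same geometries the more reliable ωB97M-V/def2-TZVP gives this step a reaction energy of -47.5 kcal/mol. At ωB97M-V/def2-TZVP the median reaction energy for this step's class would be about -45 kcal/mol in place of -35.1 kcal/mol.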